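`Fc1ccc([C:7]2=[CH:3][C@@H:5]([SiH3:2])[CH:6]=[CH:4]2)cc1`

I look at the ring first. Five carbons make it up: C7, C3, C5, C6 and C4, closed back to C7. The silyl group sits on C5. C5 also carries one hydrogen, and it is the one saturated carbon of the ring. Its ring neighbours are C3 and C6. C3 is doubly bonded to C7. C6 is doubly bonded to C4. C3, C6 and C4 each carry one hydrogen. The aryl ring with its fluorine sits on C7, and C7 has no hydrogen. C7 is two bonds from C5 and two bonds from C6. That is the reactant.

Here is the whole step as drawn, with both sides labelled: `Fc1ccc([C:7]2=[CH:3][C@@H:5]([SiH3:2])[CH:6]=[CH:4]2)cc1>>Fc1ccc([C:7]2=[CH:4][C@H:6]([SiH3:2])[CH:5]=[CH:3]2)cc1`.

As drawn, from left to right, this step is a [1,5]-sigmatropic shift of a silyl group around a cyclopentadiene ring.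

I read the changes off the two sides. Si2-C5 breaks. Si2-C6 forms. C5-C3 rises to a double bond. C4-C7 rises to a double bond. C6-C4 drops to a single bond. C7-C3 drops to a single bond. So the silicon moves to the neighbouring ring carbon, and the two double bonds slide over by one position. On the right-hand side the aryl group still sits on C7, and the silyl group now sits on C6, which keeps its one hydrogen.

What would one expect from the structures alone? The forecaster pictured silicon bridging both ring carbons at the transition state. It reasoned that a large, polarisable silicon could hold partial bonds to C5 and C6 at once. The forecaster concluded that the two bonds should change together. It thought the aryl group on C7 would be too remote to disturb the balance between the two ends. The forecaster inferred that the transition state should lie midway between the two minima. Such a balance should also give a smooth profile with a single maximum and no intermediate. The forecaster argued that silyl groups would walk around such a ring with ease. From that ease it guessed a figure for the barrier.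

I have four things to check: the height, the sequence, the place of the summit and the shape.

Now the path. Barriers are counted from the minimum at the reactant end of the path; unless something else is named they are given in electronic energy, in the gas phase, at B3LYP-D3(BJ)/def2-SVP. For the bonds I need one measure too: the bond orders are of Wiberg's kind, in the IAO basis.

On the climb, the two silicon bonds are what I look at. 26% into the stretch of the path in which the bonds change, the electronic energy at B3LYP-D3(BJ)/def2-SVP in the gas phase stands at 8.6 kcal/mol above the minimum at the reactant end of the path; Si2-C6 is 2.37 Å long (bond order 0.16), Si2-C5 is 1.99 Å long (0.70).

Where does the transition state lie? The transition state lies at 50% of the stretch of the path in which the bonds change. The blind forecast that the transition state would be central holds: judged by how far the bond changes have come, the transition state is central.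

How high is that summit? The calculation finds a 14.4 kcal/mol barrier in electronic energy above the minimum at the reactant end of the path at B3LYP-D3(BJ)/def2-SVP in the gas phase. Beside it stands a 12.9 kcal/mol barrier in electronic energy above the minimum at the reactant end of the path at ωB97M-V/def2-TZVP//B3LYP-D3(BJ)/def2-SVP in the gas phase. The blind forecast of 14.0 kcal/mol for the barrier in electronic energy above the minimum at the reactant end of the path at B3LYP-D3(BJ)/def2-SVP in the gas phase came out 0.4 kcal/mol too low, which counts as a hit.

Past the summit, the same two silicon bonds are my next stop. 77% into the stretch of the path in which the bonds change, the electronic energy at B3LYP-D3(BJ)/def2-SVP in the gas phase stands at 7.6 kcal/mol above the minimum at the reactant end of the path; Si2-C6 is 1.98 Å long (bond order 0.72), Si2-C5 is 2.40 Å long (0.14). The point at 77% of that stretch is not the path's end: its energy stands 7.5 kcal/mol above the minimum at the product end of the path. The calculation gives a 0.1 kcal/mol reaction energy in electronic energy between the minima at the two ends of the path at B3LYP-D3(BJ)/def2-SVP in the gas phase.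

What about the sequence of the two silicon bonds? Si2-C6 is half changed at 50% of the stretch of the path in which the bonds change, and Si2-C5 is half changed at 50% of that stretch. The blind forecast that the two bonds would change together along the path is left without a verdict here.

And the shape of the path? The forecast that the path would run in one stage holds: along the path the bonds change in one stage.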